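What sits on and next to the reacting atoms in `C[CH:5]([CH:9]=O)[CH2:2][N:4](N)N>>C[CH:5]=[CH2:2].N[N:4](N)[CH:9]=O`? In the reactant `C[CH:5]([CH:9]=O)[CH2:2][N:4](N)N`, C9 is an aldehyde carbon, bound to C5 and carrying its oxygen and one hydrogen. C5 bears a methyl group and one hydrogen besides C9 and C2. C2 is a methylene group between C5 and N4. N4 is a nitrogen with two amino groups on it, so the chain ends in three nitrogens joined through N4.

Sorted by what happens to the bonds, this step stands with steps that start from one molecule, from two public data sets, recomputed alike, in which likewise a carbon-nitrogen bond forms, a carbon-carbon bond breaks, a carbon-nitrogen bond breaks and a carbon-carbon single bond becomes a double bond. Of a structure only the changing bonds, and which of them have an atom in common, decide on membership; 10 non-hydrogen atoms is the largest member's size.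

Which bonds change, and between which atoms? The aldehyde carbon C9 moves from C5 to N4: C5-C9 breaks and N4-C9 forms. C2-N4 breaks as well, and C5-C2 rises to a double bond. At the saddle point, the reacting atoms C2, C5, C9 and N4 form a ring of four atoms.

What is new in the products? One molecule has become two. `C[CH:5]=[CH2:2]` is propene, with its double bond between C5 and C2. In `N[N:4](N)[CH:9]=O`, N4 bears the carbonyl carbon C9 where C2 stood, which makes this molecule a formamide with two amino groups on its nitrogen.

The geometries come from B3LYP-D3(BJ)/def2-SVP; the barriers, electronic energies in the gas phase, count from the minimum at the reactant end of the path. The barrier of this step: 53.7 kcal/mol at B3LYP/def2-SVP; 53.2 kcal/mol at B3LYP-D3(BJ)/def2-SVP; the move, -0.5 kcal/mol. Eight of ten of the 419 steps of its class computed alike show a move between -1.5 kcal/mol and +0.1 kcal/mol, with a median of -0.5 kcal/mol: this step lies inside that span. In the median the class hardly moves, by -0.5 kcal/mol: what matters is the allowance; the barrier at B3LYP-D3(BJ)/def2-SVP of a next step computed alike is estimated by its barrier at B3LYP/def2-SVP with the class's median added, give or take 1.0 kcal/mol: eight of ten or more of the counted steps lay inside. This step's own barriers, 53.7 kcal/mol at B3LYP/def2-SVP and 53.2 kcal/mol at B3LYP-D3(BJ)/def2-SVP, differ by 0.5 kcal/mol; the class's median added gives a sum of 53.2 kcal/mol, 0.0 kcal/mol away: within the allowance. The 419 steps counted include this step.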